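I start with the step as drawn: `F/[CH:8]=[CH:5]/[CH:6]=[CH2:2].c1cncc(C[CH:9]=[O:3])c1>>F[C@H:8]1[CH:5]=[CH:6][CH2:2][O:3][C@H:9]1Cc1cccnc1`.

The forecaster thought of the aldehyde at once. It judged the aldehyde unactivated, a simple alkyl aldehyde. It reasoned that such a carbonyl would be only a mild electrophile. The forecaster assumed that fluorine would perturb the diene only weakly. It reasoned that neither molecule would be strongly polarized. The forecaster reasoned from that to a figure for the barrier. It expected the most nucleophilic diene carbon to reach toward the most electrophilic carbonyl carbon. It expected the oxygen end to lag. The forecaster guessed one length for the new carbon-carbon bond and a noticeably longer one for the new carbon-oxygen bond. It assumed only a moderate release of energy, so it expected the transition state to be central.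

That is the forecast. I leave it there and read the drawing atom by atom.

As drawn, from left to right, this step is a hetero-Diels-Alder reaction of a diene with a heterodienophile.

Partner A is `[CH2:2]=[CH:6]/[CH:5]=[CH:8]/F`, which bears C2, C5, C6 and C8, and partner B is `[O:3]=[CH:9]Cc1cccnc1`, which bears O3 and C9.

I fix the atoms now, so nothing slips later. C8 bears the fluorine and stands at one end of the diene. C2 is the methylene end at the other. C5 and C6 are the inner carbons. C9 is the carbonyl carbon, joined to O3 and to a methylene group that leads to a pyridine ring.

Now the bonds. C8-C9 forms. C2-O3 forms. Those are the two new bonds, and they close the ring. C5-C6 rises to a double bond. C8-C5 and C6-C2 each drop to a single bond. C9-O3 drops to a single bond as well. The ring of the product has six atoms: C8, C5, C6, C2, O3 and C9. The fluorine and the methylene group end up on neighbouring ring atoms, C8 and C9. The transition state of this path is endo, and its reacting atoms form a ring of six atoms.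

I need a scale before any height.

Energies are given in electronic energy at ωB97M-V/def2-TZVP//B3LYP-D3(BJ)/def2-SVP in the gas phase and a barrier is counted from the separated molecules, unless something else is named.

How high is the climb from the two molecules? The calculation gives a barrier of 23.9 kcal/mol at ωB97M-V/def2-TZVP//B3LYP-D3(BJ)/def2-SVP in the gas phase, in electronic energy, above the separated molecules. The blind forecast of 28.0 kcal/mol for the barrier in electronic energy above the separated molecules at ωB97M-V/def2-TZVP//B3LYP-D3(BJ)/def2-SVP in the gas phase lies 4.1 kcal/mol over the calculated value. Across the whole step there stands a reaction energy of -26.9 kcal/mol at ωB97M-V/def2-TZVP//B3LYP-D3(BJ)/def2-SVP in the gas phase, in electronic energy, between the separate, relaxed molecules of the two sides.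

Is there an intermediate on the way? The path runs in one stage. The saddle point comes with a single imaginary frequency of 562i cm-1. C8-C9 makes up 62% of the stretching of the two forming bonds in the imaginary mode, and C2-O3 makes up 38% of the stretching of the two forming bonds in the imaginary mode.

I take the two contacts one at a time. The carbon-carbon contact comes up now. The optimised structure has C8-C9 measuring 2.03 Å at the transition state. The forecast of 2.05 Å for C8-C9 is 0.02 Å longer than the calculated value and counts as a hit. For the finished bond I note C8-C9 measuring 1.54 Å at the product end of the path.

Next, the carbon-oxygen contact. The saddle point has C2-O3 measuring 2.04 Å at the transition state. The forecast of 2.28 Å for C2-O3 is 0.24 Å longer than the calculated value. For the finished bond I note C2-O3 measuring 1.42 Å at the product end of the path.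

Lengths are one measure. Bond orders and charges are two others.

The charges are IAO charges and the bond orders are of Wiberg's kind, in the IAO basis, at B3LYP-D3(BJ)/def2-SVP.

The bond order of C8-C9 at the transition state, 0.46, is larger than that of C2-O3, 0.35. The old diene chain shows C8-C5 with a bond order of 1.37 at the transition state, C5-C6 with a bond order of 1.42 and C6-C2 with a bond order of 1.48. The carbonyl side has C9-O3 with a bond order of 1.44.

I turn to the frontier orbitals. Partner A has the HOMO of partner A at -6.5 eV at B3LYP-D3(BJ)/def2-SVP and the LUMO of partner A at -0.9 eV at B3LYP-D3(BJ)/def2-SVP. Partner B has the HOMO of partner B at -6.9 eV at B3LYP-D3(BJ)/def2-SVP and the LUMO of partner B at -1.0 eV at B3LYP-D3(BJ)/def2-SVP. The gap from the HOMO of partner B to the LUMO of partner A at B3LYP-D3(BJ)/def2-SVP, 6.0 eV, is larger than the gap from the HOMO of partner A to the LUMO of partner B at B3LYP-D3(BJ)/def2-SVP, 5.5 eV.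

Now the charges of the two molecules. Partner A has given up 0.21 e of charge at the transition state, and partner B has taken up 0.21 e of charge at the transition state. I check the carbonyl atoms as well. C9 starts with a charge of 0.28 e on C9 at the reactant end of the path, and the saddle point has a charge of 0.15 e on C9 at the transition state. O3 starts with a charge of -0.38 e on O3 at the reactant end of the path, and the saddle point has a charge of -0.45 e on O3 at the transition state.

One question remains. How much of the change has happened at the saddle point? C8-C9 has covered 48% of the way to its product bond order, and C2-O3 has covered 36% of the way to its product bond order. On average the two forming bonds stand at 42% of their change in bond order. The blind forecast that the transition state would be central holds: the transition state is central.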